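`CC1(C)C[C@H:1]2[C:3](=O)[O:8][C@@H:5]1[CH:2]=[CH:9]2>>O=[C:3]=[O:8].CC1(C)C[CH:1]=[CH:9][CH:2]=[CH:5]1`

`C[C@]1(Br)C[C@@H:1]2[C:3](=O)[O:8][C@H:5]1[CH:2]=[CH:9]2>>O=[C:3]=[O:8].C[C@]1(Br)C[CH:1]=[CH:9][CH:2]=[CH:5]1`

As drawn, from left to right, either reaction is a retro-Diels-Alder loss of carbon dioxide from the bicyclic adduct of a 2-pyrone and an alkene.

The same core stands in the methyl member and in the bromo member: a bicyclic lactone whose bridgehead carbons, C1 and C5, are linked by three bridges. The lactone bridge has the carbonyl carbon C3 bound to C1 and the ring oxygen O8 bound to C5. The second bridge is an alkene, with C9 bound to C1, C2 bound to C5, and the double bond between C9 and C2. The third bridge is saturated: a methylene group on C1 and a quaternary carbon on C5. In both reactions two bonds break, C1-C3 and C5-O8, and no bond forms between atoms that were unbonded. C1-C9 rises to a double bond, as do C2-C5 and O8-C3, while C9-C2 drops to a single bond. The one changed group stands on the quaternary carbon, next to C5, an atom that loses a bond. That carbon carries two methyl groups in the methyl member, and one methyl group and one bromine atom in the bromo member. The products are carbon dioxide, which holds C3 and O8, and a cyclohexadiene that keeps the substituted carbon bound to C5.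

No structure is optimised anew in the solvent model: the geometries are the gas-phase ones; a gap is called only where it is larger than 1.0 kcal/mol; the kind of energy and the level stay the same throughout: electronic energy, at B3LYP-D3(BJ)/def2-SVP; both members' barriers are counted from the reactant at its lowest located minimum. In the gas phase, the methyl member has a barrier of 32.1 kcal/mol and the bromo member one of 30.9 kcal/mol: the two lie 1.2 kcal/mol apart, and the bromo member has the lower barrier. The methyl member's barrier stands at 30.0 kcal/mol and the bromo member's at 28.6 kcal/mol in a conductor-like polarizable continuum model of acetonitrile; between the two lies a gap of 1.4 kcal/mol, the bromo member being the lower. Set against the gas phase, the conductor-like model of acetonitrile moves the methyl member's barrier by -2.1 kcal/mol and the bromo member's by -2.3 kcal/mol; taken as the bromo member's barrier less the methyl member's, the gap is -1.2 kcal/mol in the gas phase and -1.4 kcal/mol in the conductor-like model of acetonitrile, a move of 0.2 kcal/mol. With 115 pairs of 117 reactions of this class counted, 2.1 kcal/mol is the median size of a barrier's move and 0.3 kcal/mol that of a gap's; eight of ten gaps move by 0.5 kcal/mol or less; where the gap is called in the gas phase, in 26 pairs, the order holds in the conductor-like model of acetonitrile in 23, turns in none and is too close to call in 3; this pair is one of those counted. Turning to a further pair of the class, the gap in the conductor-like model of acetonitrile is estimated as the gap in the gas phase, plus or minus 0.5 kcal/mol in eight cases of ten; the barriers themselves move at least twice as far: 2.1 kcal/mol in the median against 0.3 kcal/mol; these numbers are on the change of medium alone, not on how true the continuum model is. Here the gap moves by 0.2 kcal/mol, which is within the allowance of 0.5 kcal/mol; the order of the two holds, with the bromo member the lower in the gas phase as in the conductor-like model of acetonitrile.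

How often such an estimate holds was counted on some computed cases of the class; for further cases it may hold less often.

Outside that comparison, on the same geometries, the more reliable ωB97M-V/def2-TZVP gives gas-phase barriers of 39.1 kcal/mol for the methyl member and 38.9 kcal/mol for the bromo member. By those values the two barriers are too close to rank. In acetonitrile, by the same solvent shifts as above, they become 37.0 kcal/mol for the methyl member and 36.6 kcal/mol for the bromo member, so there the two barriers are too close to rank.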